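Start with the ring of atoms in which the bonds change, and read it off the step as drawn: `C[CH:1]1[O:2][CH2:9][CH2:7]1>>C[CH:1]=[O:2].[CH2:9]=[CH2:7]`. What changes in this step is this: a carbon-carbon bond breaks, a carbon-oxygen bond breaks, a carbon-carbon single bond becomes a double bond and a carbon-oxygen single bond becomes a double bond; the class of this step holds steps that start from one molecule, taken from two public data sets and computed anew, that share one pattern of such changes with it. The sorting looks at the changing bonds and at which of them share an atom, at nothing beyond in the molecule; the members hold up to 9 non-hydrogen atoms. What is the starting molecule? It is an oxetane with one methyl group, a saturated four-membered ring that holds one oxygen. Go round it and you meet C1, O2, C9 and C7, with C7 bonded back to C1. What sits on these atoms? C1 bears the methyl group and one hydrogen, C9 and C7 are methylene carbons, and O2 has only its two ring bonds. Which bonds change, then? Look across the ring: C1-C7 breaks and C9-O2 breaks, and you can see that these two bonds share no atom. The remaining two ring bonds each gain a bond order: C9-C7 rises to a double bond, and C1-O2 rises to a double bond. What do you have at the end? You have two molecules from one: acetaldehyde, whose new carbonyl group is C1 and O2, with the methyl group and hydrogen on C1, and ethene, whose new double bond joins two methylene ends. At the saddle point, the reacting atoms form a ring of four atoms. The two barriers are taken from the minimum at the reactant end of the path; one level serves throughout, B3LYP-D3(BJ)/def2-SVP in the gas phase, for geometries and harmonic frequencies too; in this class one molecule passes through the saddle point. At absolute zero the vibrations still hold energy, the zero-point energy; its change up to the saddle point corrects the electronic barrier. With zero-point energy the barrier of this step reads 60.7 kcal/mol, in electronic energy 64.6 kcal/mol: they differ by the correction, -3.9 kcal/mol. In the 90 steps counted for this class the median correction is -3.1 kcal/mol, four in five from -4.0 kcal/mol to -2.4 kcal/mol; this step's correction lies inside that range. For a further step of the class: its electronic barrier less 3.1 kcal/mol, margin 0.9 kcal/mol: enough in at least four of five counted steps. Here: 61.5 kcal/mol with the median correction, 60.7 kcal/mol by the calculation: 0.8 kcal/mol apart, inside the margin.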